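A: The step as drawn: `CS[C:9](=[S:6])[O:1][C@@:4](C)(CC1OCCO1)[CH3:8]>>CS[C:9]([SH:6])=[O:1].C[C:4](CC1OCCO1)=[CH2:8]`. The forecaster reasoned that S6 would reach over to H8 on C8 through a six-membered ring of reacting atoms, and that C4-O1 would stretch and break in the same motion.

B: As drawn, from left to right, this step is a Chugaev elimination. What can be read off the drawing alone?

A: H8-S6 forms, while H8-C8 and C4-O1 break. C8-C4 rises to a double bond, O1-C9 rises to a double bond, and C9-S6 drops to a single bond. C4 carries two methyl groups, C8 being one of them, and a methylene arm that ends in a five-membered ring holding two oxygens. On the other side of the arrow, S6 holds the former H8 and C9 holds O1 as a carbonyl.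

B: How did the forecaster get from there to electrons?

A: The forecaster reasoned that the electrons of H8-C8 would flow into C8-C4. It thought that the pi bond of the thiocarbonyl would become the new bond to hydrogen, and that O1 would take up carbonyl character.

B: And the height of the climb?

A: The forecaster argued that the height would depend on how well the six atoms could arrange themselves. It also thought that the pull of the leaving group toward a carbonyl would count. It reasoned that the tertiary carbon C4 should ease the stretching of C4-O1. It assumed that the remote ring would act as a spectator. It expected a barrier lowered by the tertiary centre and by the gain of a carbonyl.

B: What shape did it give the top of the climb?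

A: The forecaster pictured H8 in transit between C8 and S6. It expected H8-C8 to be clearly stretched with the transfer still incomplete. It expected H8-S6 to be still long, given the large radius of sulfur. Overall the transition state should sit near the middle of the path.

B: Then over to the calculation. Begin with the bond that gives up its hydrogen.

A: The optimised structures have an H8-C8 distance of 1.10 Å at the reactant end of the path and an H8-C8 distance of 1.21 Å at the transition state. The forecast of 1.38 Å for H8-C8 was 0.17 Å too long.

B: And on the sulfur side?

A: The path ends with an H8-S6 distance of 1.36 Å at the product end of the path, and the transition state has an H8-S6 distance of 1.88 Å at the transition state. The forecast of 1.62 Å for H8-S6 was 0.26 Å too short.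

B: That leaves the carbon-oxygen bond.

A: Here the computed structures have a C4-O1 distance of 1.48 Å at the reactant end of the path and a C4-O1 distance of 2.26 Å at the transition state. For what comes now, bond orders are Wiberg bond orders in the IAO basis and charges are IAO charges, at B3LYP-D3(BJ)/def2-SVP.

B: So how far has each bond come at the top?

A: On the hydrogen side the transition state shows H8-C8 with a bond order of 0.63 at the transition state and H8-S6 with a bond order of 0.27. The carbon skeleton has C4-O1 with a bond order of 0.19 and C8-C4 with a bond order of 1.28. In the thiocarbonyl group stand O1-C9 with a bond order of 1.56 and C9-S6 with a bond order of 1.28. H8-S6 stands at 29% of its change in bond order, and H8-C8 stands at 34% of its change in bond order. C4-O1 stands at 78% of its change in bond order. The three forming and breaking bonds have made 47% of their change in bond order on average. The blind forecast that the transition state would be central holds: this is a central transition state.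

B: Now the sequence along the path.

A: Along the path the bonds change in one stage. Along the path C4-O1 changes before H8-C8, and along the path H8-S6 lags behind C4-O1. Along the path H8-C8 and H8-S6 change together.

B: What moves in the mode that crosses the top?

A: The transition state has a single imaginary frequency of 244i cm-1. Of the stretching of the three forming and breaking bonds in the imaginary mode, H8-S6 makes up 51%. Of the stretching of the three forming and breaking bonds in the imaginary mode, C4-O1 makes up 33%.

B: And the charge on the two heteroatoms of the ring?

A: For the oxygen the calculation has a charge of -0.31 e on O1 at the reactant end of the path and a charge of -0.46 e on O1 at the transition state. For the sulfur it has a charge of -0.21 e on S6 at the reactant end of the path and a charge of -0.25 e on S6 at the transition state.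

B: Energies, then.

A: Energies are given in electronic energy at ωB97M-V/def2-TZVP//B3LYP-D3(BJ)/def2-SVP in the gas phase and a barrier is counted from the minimum at the reactant end of the path, unless something else is named. The step comes with a reaction energy of 10.0 kcal/mol between the minima at the two ends of the path, in electronic energy at ωB97M-V/def2-TZVP//B3LYP-D3(BJ)/def2-SVP in the gas phase. The climb to the top comes out as a 34.9 kcal/mol barrier above the minimum at the reactant end of the path, in electronic energy at ωB97M-V/def2-TZVP//B3LYP-D3(BJ)/def2-SVP in the gas phase. The blind forecast of 32.0 kcal/mol for the barrier in electronic energy above the minimum at the reactant end of the path at ωB97M-V/def2-TZVP//B3LYP-D3(BJ)/def2-SVP in the gas phase was 2.9 kcal/mol too low.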